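Look at what sits on the reacting atoms in this reaction, as drawn: `CO[B:8](OC)[CH2:3]/[CH:2]=[CH:4]/C.C[CH:7]=[O:1]>>CO[B:8](OC)[O:1][C@@H:7](C)[C@H:4](C)[CH:2]=[CH2:3]`. The step drawn here, read from left to right, is an allylboration of an aldehyde.

What do you see on the left? One molecule is a boron compound: B8 carries two methoxy groups and the methylene carbon C3. C3 is joined to C2, a carbon with one hydrogen, and C2 is double-bonded to C4, which carries one hydrogen and a methyl group. The double bond is drawn trans: C3 and that methyl group stand on opposite sides of it. The other molecule is acetaldehyde. Its carbonyl carbon C7 carries a methyl group and a hydrogen, and it is double-bonded to the oxygen O1.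

Which bonds change? Two bonds form: C4-C7 joins the alkene carbon to the carbonyl carbon, and B8-O1 joins boron to the carbonyl oxygen. One bond breaks: C3-B8, the link between boron and the methylene carbon. Three bonds change order: O1-C7 drops to a single bond, C4-C2 drops to a single bond, and C2-C3 rises to a double bond.

Where does all this happen? At the saddle point the reacting atoms B8, C3, C2, C4, C7 and O1 form a ring of six atoms, in a chair.

And what is new in the product? C4 now bears C7 and a vinyl group made of C2 and C3, beside its methyl group and hydrogen, and B8 now holds O1 beside its two methoxy groups. C4 and C7 are both stereocentres, each drawn with a defined configuration.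

Geometries from B3LYP-D3(BJ)/def2-SVP; on them electronic energies in the gas phase, barriers from the complex of the two partners. From the separated molecules this step's barrier at B3LYP-D3(BJ)/def2-SVP reads -0.3 kcal/mol: the minus sign means that the saddle point lies below them; they first bind to a complex 9.4 kcal/mol below them, and from that complex the barriers here are counted. One caution: in a basis of this size each partner borrows the other's basis functions once the two are close, which lowers the complex and the transition state by a few kcal/mol against the separated molecules (basis-set superposition). At B3LYP-D3(BJ)/def2-SVP this step's barrier is 9.1 kcal/mol, at ωB97M-V/def2-TZVP 12.7 kcal/mol: a move by +3.6 kcal/mol. Eight of ten of the 112 steps of its class computed alike show a move between +2.6 kcal/mol and +4.8 kcal/mol, with a median of +3.5 kcal/mol: this step lies inside that span. For a next step of this class computed alike: add the class's median to the barrier at B3LYP-D3(BJ)/def2-SVP and allow for 1.3 kcal/mol: in eight of ten or more of these steps the sum lay that near the barrier at ωB97M-V/def2-TZVP. For this step too the sum came within the allowance: 12.6 kcal/mol, 0.1 kcal/mol from its barrier at ωB97M-V/def2-TZVP; without the median added the miss is 3.6 kcal/mol; this step is itself among the 112 steps counted.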